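Question: follow the ring opening of `C[C@H]1O[C@H]2CC[C@H]21` to `C/C=C\CCC=O` along its computed path and say where the transition state lies and how high the barrier is.

Answer. Start at the reactant end, with every bond still as drawn. With labels the reactant is `C[C@H:3]1[O:6][C@H:2]2CC[C@H:5]21`. It holds two fused rings of four atoms each. One is the ring with the oxygen, made up of C3, O6, C2 and C5. The other is an all-carbon ring that shares the C2-C5 bond with it. C3 carries a methyl group. O6 bridges C3 and C2. C5 is bonded to both C3 and C2.

The product with labels is `C/[CH:3]=[CH:5]\CC[CH:2]=[O:6]`, an open chain with an aldehyde at one end and an alkene toward the other. Comparing the two structures gives the bonds that change. C2-C5 breaks, and C3-O6 breaks. C3-C5 rises to a double bond and becomes the alkene. O6-C2 rises to a double bond and becomes the carbonyl group. All four bonds belong to the ring with the oxygen, so the reacting atoms form a ring of four atoms, and this ring is cut into two pieces that remain tied by the two methylene groups of the former carbon ring. The loss of C2-C5 opens that carbon ring as well.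

Three things are open. In how many stages does the path run? Where on it does the transition state come? How high is the barrier?

Two conventions are needed on the way: bond orders are Wiberg bond orders in the IAO basis, and what follows is electronic energy at B3LYP-D3(BJ)/def2-SVP in the gas phase wherever nothing else is named, with each barrier counted from the minimum at the reactant end of the path.

On the number of stages, the path has a single stage.

The thing to look at in the middle of the path is the pair of breaking bonds, their lengths and what remains of their bond orders. The calculation finds that at 50% of the stretch of the path in which the bonds change the electronic energy at B3LYP-D3(BJ)/def2-SVP in the gas phase is 47.8 kcal/mol above the minimum at the reactant end of the path, with C2-C5 at 1.83 Å (bond order 0.70), C3-O6 at 1.96 Å (0.51).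

Where is the top of the path? In the calculation the transition state comes at 62% of the stretch of the path in which the bonds change, and judged by how far the bond changes have come, the transition state is central.

The height at that top is a 51.2 kcal/mol barrier in electronic energy above the minimum at the reactant end of the path at B3LYP-D3(BJ)/def2-SVP in the gas phase. A single-point energy on the same geometry yields a 52.5 kcal/mol barrier in electronic energy above the minimum at the reactant end of the path at ωB97M-V/def2-TZVP//B3LYP-D3(BJ)/def2-SVP in the gas phase.

Beyond the top, the same two bonds are followed toward the product end, where the question is what is left between C2 and C5 and between C3 and O6 as the chain takes its open form. Computed for that end of the path, at 92% of the stretch of the path in which the bonds change the electronic energy at B3LYP-D3(BJ)/def2-SVP in the gas phase is 31.0 kcal/mol above the minimum at the reactant end of the path, with C2-C5 at 2.08 Å (bond order 0.11), C3-O6 at 2.18 Å (0.02).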